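`C[c:5]1[n:9][n:7][cH:2][n:8][n:3]1.COB(OC)/[CH:10]=[CH:11]/C>>COB(OC)[C@@H:10]1[C@:5]2(C)[N:9]=[N:7][C@@H:2]([N:8]=[N:3]2)[C@H:11]1C`

`C[c:5]1[n:9][n:7][cH:2][n:8][n:3]1.C/[CH:10]=[CH:11]/C>>C[C@@:5]12[N:9]=[N:7][C@@H:2]([N:8]=[N:3]1)[C@@H:11](C)[C@@H:10]2C`

As drawn, from left to right, either reaction is a Diels-Alder reaction of an azine with an alkene or allene.

What stays the same in the dimethoxyboryl member and the methyl member is the ring partner: a six-membered ring of two carbon and four nitrogen atoms, in which C5 carries a methyl group and C2 a hydrogen. N9 and N7 form one link between C5 and C2, N3 and N8 the other. The partner in each member is an open-chain alkene with a trans double bond between C10 and C11, and C11 bears a methyl group in both. Two bonds form, C5-C10 and C2-C11. No bond breaks. C10-C11 drops to a single bond. N3-N8 and N9-N7 each rise to a double bond, while C5-N3, C5-N9, N8-C2 and N7-C2 each drop to a single bond.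

The one group that is changed sits on C10. In the dimethoxyboryl member, C10 bears a boron atom with two methoxy groups; in the methyl member, C10 bears a methyl group. In each case the group stands directly on a reacting atom, one that gains a bond to C5.

Each product is a bicycle whose bridgeheads, C5 and C2, are joined by three two-atom bridges: N9-N7, N3-N8 and C10-C11. All four nitrogen atoms remain in it.

Both members' barriers are counted from the separated molecules; one set of geometries, from B3LYP-D3(BJ)/def2-SVP, serves both kinds of energy, and the harmonic frequencies come from there too; the level and the medium stay the same throughout: B3LYP-D3(BJ)/def2-SVP, in the gas phase; gaps of 1.0 kcal/mol or less are left uncalled; for the free energies every molecule counts as an ideal gas at 1 atm and 298.15 K; from two separated molecules a barrier in free energy also counts the free motion that is lost when the two move as one at the saddle point, which the electronic energy leaves out.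

In electronic energy the calculation gives 8.0 kcal/mol for the dimethoxyboryl member and 10.4 kcal/mol for the methyl member, a gap of 2.4 kcal/mol with the dimethoxyboryl member as the lower.

In free energy, the dimethoxyboryl member has a barrier of 25.8 kcal/mol and the methyl member one of 26.9 kcal/mol; between the two lies a gap of 1.1 kcal/mol, the dimethoxyboryl member being the lower.

The dimethoxyboryl member's barrier moves by +17.8 kcal/mol from electronic energy to free energy, the methyl member's by +16.5 kcal/mol; taken as the methyl member's barrier less the dimethoxyboryl member's, the gap is +2.4 kcal/mol in electronic energy and +1.1 kcal/mol in free energy, a move of 1.3 kcal/mol.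

For the 319 pairs counted in this class, which 277 reactions make up, barriers move by 15.9 kcal/mol in the median, gaps by 0.6 kcal/mol, each taken without its sign; in eight of ten pairs the gap moves by 1.1 kcal/mol at most; where the gap is called in electronic energy, in 193 pairs, the order holds in free energy in 157, turns in none and is too close to call in 36; this pair is among those counted.

With a further pair of the class in view, the estimate of the gap in free energy is the gap in electronic energy, to within 1.1 kcal/mol in eight cases of ten; against a gap's 0.6 kcal/mol, a barrier's own median move is 15.9 kcal/mol: twice as much or more; the 1.1 kcal/mol comes from the spread of the gaps' moves and says nothing of the error of the harmonic treatment.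

Worked on this pair: a move of 1.3 kcal/mol, beyond the allowance of 1.1 kcal/mol; the order of the two holds, with the dimethoxyboryl member the lower in electronic energy as in free energy.

How often such an estimate holds was counted on some computed cases of the class; for further cases it may hold less often.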